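How far along its path does the saddle point of this step lie, and where does that place it among the steps of its class?

At the reactant end of the path, with every bond still as drawn on the left, the step stands as `CC(=O)[CH:7]=[N+:5]=[N-:2].CC(=O)[C:4]#[CH:6]>>CC(=O)[C@@H:7]1[N:5]=[N:2][C:4](C(C)=O)=[CH:6]1`. The step drawn here, read from left to right, is a 1,3-dipolar cycloaddition of a diazo compound to an alkyne.

The diazo compound is `CC(=O)[CH:7]=[N+:5]=[N-:2]`. Its three reacting atoms run in a chain, C7, N5, N2. C7 is a carbon that carries one hydrogen and an acetyl group, N5 is the central nitrogen with the formal positive charge, and N2 is the terminal nitrogen with the formal negative charge. C7 is drawn double-bonded to N5, and N5 double-bonded to N2. The alkyne is `CC(=O)[C:4]#[CH:6]`. Its two reacting atoms are C4 and C6, joined by the triple bond. C4 is the internal carbon and carries the other acetyl group, and C6 is the terminal carbon and carries one hydrogen. Each partner bears a carbonyl carbon right next to a reacting atom: the acetyl carbon is bonded to C7 in one molecule and to C4 in the other. C6 bears only its hydrogen, and the two nitrogens bear no substituent.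

Reading across the arrow, two bonds form. C7-C6 forms between the carbon of the diazo compound and the hydrogen-bearing end of the alkyne. N2-C4 forms between the terminal nitrogen and the acetyl-bearing end of the alkyne. No bond breaks as drawn. C7-N5 drops to a single bond, and the triple bond C6-C4 becomes a double bond. The link between the two nitrogens is drawn as a double bond on both sides of the arrow, and the formal charges are gone from the right-hand side.

The product is `CC(=O)[C@@H:7]1[N:5]=[N:2][C:4](C(C)=O)=[CH:6]1`. It holds a ring of five atoms, running C7, N5, N2, C4, C6 and back to C7. C7 is now a saturated ring carbon with its hydrogen and its acetyl group, and it is drawn as a stereocentre. C4 keeps its acetyl group and C6 its hydrogen, and these two carbons are the double-bonded pair of carbons in the ring.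

At the saddle point the reacting atoms form a ring of five atoms.

How far a bond has come means the share that it has made of its change in Wiberg bond order between the path's two ends; energies are electronic, at B3LYP-D3(BJ)/def2-SVP, in the gas phase, counted from the complex of the two partners. 17.2 kcal/mol up to the saddle point, -42.2 kcal/mol from end to end of the path. At the saddle point C7-C6 measures 2.08 Å (bond order 0.38) and N2-C4 measures 2.43 Å (bond order 0.22). The 233 steps of its class, computed alike, have a median of 27% for how far the two forming bonds have come at the saddle point, and eight of ten lie between 23% and 30%; here it is 28% on the mean: this step lies inside that span. Of these steps the half with a reaction energy of -44.0 kcal/mol or under has its saddle points at a median of 25%, the other half at 28%: in this class the bonds have come less far at the saddle points of the more downhill steps; this step is of the less downhill half. Its class beside two others computed alike, in the order of their median reaction energies; each gives that median and the median of how far the bonds have come at the saddle points: this step's own class, 233 steps: -44.0 kcal/mol, 27%; 54 steps of the kind a ring closure of an alpha-diazoimine to a 1,2,3-triazole: -22.4 kcal/mol, 20%; 508 steps of the kind a [1,5]-sigmatropic hydrogen shift: -3.4 kcal/mol, 49%. On a next step of this step's class allow for 4 points to either side of the class's median: eight of ten or more of its steps lie within that; less far the more downhill that next step is.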